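Read the two partners as drawn: `[CH2:1]=[O+:5][O-:7].COC(=O)[C:3](Br)=[CH2:2]>>COC(=O)[C@:3]1(Br)[O:7][O:5][CH2:1][CH2:2]1`. C1 is a methylene end, joined by a double bond to O5, and O5 carries the positive formal charge. O7 sits next to O5 and carries the negative one. On the alkene, C2 is a second methylene end. C3 carries a bromine atom and the ester group, a methoxycarbonyl group, and it keeps both in the product `COC(=O)[C@@]1(Br)CCOO1`. That product holds a five-membered ring with its two oxygen atoms side by side.

As drawn, from left to right, this step is a 1,3-dipolar cycloaddition of a carbonyl oxide to an alkene.

Two new bonds form, C1-C2 and O7-C3. C1-O5 drops to a single bond, and C2-C3 drops to a single bond. So C1 meets the bare methylene end C2, and O7 meets C3, the carbon that bears the bromine atom and the ester group. In the drawn product, O5 and O7 stay bonded to each other, O5 holds C1, and O7 holds C3. Every atom of both partners reappears in the product, and the ester group is drawn alike on both sides.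

For all that follows, energies are given in electronic energy at B3LYP-D3(BJ)/def2-SVP in the gas phase, unless something else is named, and a barrier is counted from the complex of the two partners. Likewise, by bond order is meant the Wiberg bond order in the IAO basis.

Where on the path does the transition state lie? The transition state lies at 23% of the stretch of the path in which the bonds change.

How high is the barrier to forming C1-C2 and O7-C3? The calculation finds a 1.8 kcal/mol barrier in electronic energy above the complex of the two partners at B3LYP-D3(BJ)/def2-SVP in the gas phase. Beside it stands a 3.1 kcal/mol barrier in electronic energy above the complex of the two partners at ωB97M-V/def2-TZVP//B3LYP-D3(BJ)/def2-SVP in the gas phase.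

At the transition state, the atoms to watch are C1 and C2, and O7 and C3. 23% into the stretch of the path in which the bonds change, the electronic energy at B3LYP-D3(BJ)/def2-SVP in the gas phase stands at 1.8 kcal/mol above the complex of the two partners; C1-C2 is 2.36 Å long (bond order 0.24), O7-C3 is 2.48 Å long (0.15). The transition state is exo, with the methoxycarbonyl group on C3 as the reference group, and s-cis.

How far have the changes at C1-C2 and O7-C3 come there? Judged by how far the bond changes have come at the transition state, 17% on average (under 40% early, over 60% late), the transition state is early; the per cent of the stretch says where it lies on the way, which is another measure.

C1 and C2 are the two methylene ends, while O7 and C3 are the negatively charged oxygen end and the carbon with the two substituents. Do C1-C2 and O7-C3 change together or one after the other? Along the path C1-C2 changes before O7-C3. C1-C2 is half changed at 41% of the stretch of the path in which the bonds change, and O7-C3 is half changed at 62% of that stretch. The path runs in one stage.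

The bonds to read next are again C1-C2 and O7-C3. 98% into the stretch of the path in which the bonds change, the electronic energy at B3LYP-D3(BJ)/def2-SVP in the gas phase stands at 50.2 kcal/mol below the complex of the two partners; C1-C2 is 1.54 Å long (bond order 0.99), O7-C3 is 1.51 Å long (0.92). The point at 98% of that stretch is not the path's end: its energy stands 6.9 kcal/mol above the minimum at the product end of the path. The whole step has a reaction energy in electronic energy between the minima at the two ends of the path at B3LYP-D3(BJ)/def2-SVP in the gas phase that comes to -57.1 kcal/mol.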